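Look first at what is drawn. The molecule `CC[N:1]=[N+:5]=[N-:3]` is an azide: the ethyl group sits on N1, N5 stands in the middle of the chain, and N3 at the far end carries no substituent. Its partner `c1ccc(C[C:9]#[CH:6])nc1` is a terminal alkyne. C6 bears a hydrogen, and C9 bears a methylene group that leads to a pyridine ring, joined at the ring carbon next to the ring nitrogen.

What has to happen here? N1 and N3 must each bond to one carbon of the triple bond, and a five-membered ring closes. In how many ways can you pair those atoms? In two, and that is your fork. On the substituted carbon at terminal nitrogen path, drawn as `CC[N:1]=[N+:5]=[N-:3].c1ccc(C[C:9]#[CH:6])nc1>>CC[n:1]1[n:5][n:3][c:9](Cc2ccccn2)[cH:6]1`, N1-C6 and N3-C9 form. On the substituted carbon at substituted nitrogen path, drawn as `CC[N:1]=[N+:5]=[N-:3].c1ccc(C[C:9]#[CH:6])nc1>>CC[n:1]1[n:5][n:3][cH:6][c:9]1Cc1ccccn1`, N1-C9 and N3-C6 form. The ring holds N1, N5, N3, C6 and C9 on both paths. What differs is the neighbour that N1 gets. In `CC[n:1]1[cH:6][c:9](Cc2ccccn2)[n:3][n:5]1`, C6 stands between N1 and C9. In `CC[n:1]1[n:5][n:3][cH:6][c:9]1Cc1ccccn1`, N1 and C9 are direct neighbours.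

So you have some open questions. How far along the path does each transition state lie? Does one new bond run ahead of the other on either path? And which pairing has the lower barrier?

Before any talk of how far a bond has changed, a convention: by bond order is meant the Wiberg bond order in the IAO basis, by charge the IAO charge, at B3LYP-D3(BJ)/def2-SVP. Now place the saddle points: the transition state is early in both paths.

Next, the heights. Energies are given in electronic energy at ωB97M-V/def2-TZVP//B3LYP-D3(BJ)/def2-SVP in the gas phase and a barrier is counted from the separated molecules, unless something else is named. Both paths start from the same two separated molecules. In the calculation, going from the substituted carbon at terminal nitrogen path to the substituted carbon at substituted nitrogen path lowers the barrier in electronic energy above the separated molecules at ωB97M-V/def2-TZVP//B3LYP-D3(BJ)/def2-SVP in the gas phase by 2.6 kcal/mol, from 20.1 kcal/mol to 17.5 kcal/mol. And the verdict? The substituted carbon at substituted nitrogen path is favoured over the substituted carbon at terminal nitrogen path, of the paths computed.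

What sets the two transition states apart? Begin with the new bonds. N1-C6 and N3-C9 are about equally far along at the transition state of the substituted carbon at terminal nitrogen path. Now turn to the other pairing: at the transition state of the substituted carbon at substituted nitrogen path, N3-C6 and N1-C9 are about equally far along.

What about the two carbons of the former triple bond? Keep in mind that C6 is the carbon with the hydrogen and C9 the one with the methylene group. One path shows a charge of -0.22 e on C6 at the transition state of the substituted carbon at terminal nitrogen path and a charge of -0.04 e on C9. The other shows a charge of 0.00 e on C9 at the transition state of the substituted carbon at substituted nitrogen path and a charge of -0.23 e on C6.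

Put the two transition states next to each other once more, and the two paths are about the same in the mean share of their change in bond order that the two forming bonds have made, the charge on N1, the charge on N3 and the synchronicity, all at the transition state.

Now leave the saddle points and go on to the finished rings. For these, the calculation finds that the reaction energy in electronic energy between the separate, relaxed molecules of the two sides at ωB97M-V/def2-TZVP//B3LYP-D3(BJ)/def2-SVP in the gas phase on the substituted carbon at substituted nitrogen path, -77.4 kcal/mol, is lower than that on the substituted carbon at terminal nitrogen path, -75.8 kcal/mol.

One comparison remains for you to read beside the gap you have already seen, taken from the calculation that supplied the geometries: the barrier in electronic energy above the separated molecules at B3LYP-D3(BJ)/def2-SVP in the gas phase on the substituted carbon at substituted nitrogen path, 10.9 kcal/mol, is lower than that on the substituted carbon at terminal nitrogen path, 14.6 kcal/mol.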